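Let us start with what is drawn. The dipole `C=C[C:5]#[N+:8][O-:7]` carries a vinyl group on C5, and C5 is tied to N8, which bears the terminal oxygen O7. The other partner, `O=C1[CH:1]=[CH:6]C(=O)C(Cl)=C1`, is a six-membered ring with two carbonyl groups. C6 and C1 are the carbons of its unsubstituted double bond, each next to one carbonyl carbon, and the chlorine sits on the double bond across the ring. In the product `C=C[C:5]1=[N:8][O:7][C@H:1]2C(=O)C=C(Cl)C(=O)[C@@H:6]12` we find C5-C6 as a new bond and O7-C1 as a new bond, so an additional ring is fused onto the dione. At the saddle point the reacting atoms form a ring of five.

What would one say without a computer? The forecaster reasoned that both bonds should close in one transition state. It reasoned that the two carbonyl groups and the chlorine would pull density out of the reacting double bond, and that such an alkene should react readily with this dipole. The vinyl group was expected to make the dipole somewhat more reactive, while it should also stabilise the dipole's ground state a little. On balance a barrier at the easy end for cycloadditions was expected. For the reaction energy the forecaster argued that trading pi bonds for two sigma bonds should release much energy. It thought that the lost conjugation with the carbonyl groups and some eclipsing in the fused product would take a part of that back.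

Now we need a convention: barriers are counted from the separated molecules; unless something else is named they are given in electronic energy, in the gas phase, at ωB97M-V/def2-TZVP//B3LYP-D3(BJ)/def2-SVP. For the saddle point the calculation gives a barrier in electronic energy above the separated molecules at ωB97M-V/def2-TZVP//B3LYP-D3(BJ)/def2-SVP in the gas phase that comes to 8.9 kcal/mol. On the height of that climb: the blind forecast of 9.0 kcal/mol for the barrier in electronic energy above the separated molecules at ωB97M-V/def2-TZVP//B3LYP-D3(BJ)/def2-SVP in the gas phase was 0.1 kcal/mol too high, which counts as a hit. The blind forecast of -40.0 kcal/mol for the reaction energy in electronic energy between the separate, relaxed molecules of the two sides at ωB97M-V/def2-TZVP//B3LYP-D3(BJ)/def2-SVP in the gas phase was 2.0 kcal/mol too high, which counts as a hit.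

We walk through the kinds of energy next. With vibrations included, going from electronic energy to electronic energy with zero-point energy at B3LYP-D3(BJ)/def2-SVP in the gas phase moves the barrier, counted from the separated molecules, by 0.9 kcal/mol, which counts as about the same. One step on, going from electronic energy to enthalpy at B3LYP-D3(BJ)/def2-SVP in the gas phase moves the barrier, counted from the separated molecules, by 0.4 kcal/mol, which counts as about the same. The free energy is another matter: going from electronic energy to free energy (harmonic, 1 atm) at B3LYP-D3(BJ)/def2-SVP in the gas phase raises the barrier, counted from the separated molecules, by 13.8 kcal/mol. With the low modes treated after Grimme we write on the board a barrier in free energy (low modes after Grimme, 1 atm) above the separated molecules at ωB97M-V/def2-TZVP//B3LYP-D3(BJ)/def2-SVP in the gas phase that comes to 23.3 kcal/mol. The standard state of a free energy fixes the concentration at which every species is counted, one mole per litre for dissolved species in place of the pressure of one atmosphere used for a gas. At that other state we have a barrier in free energy (low modes after Grimme, 1 M) above the separated molecules at ωB97M-V/def2-TZVP//B3LYP-D3(BJ)/def2-SVP in the gas phase that comes to 21.4 kcal/mol.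

Finally, from where do we count? The two partners form a complex on the way in, and from that zero the same saddle point has a barrier in electronic energy above the complex of the two partners at ωB97M-V/def2-TZVP//B3LYP-D3(BJ)/def2-SVP in the gas phase that comes to 16.6 kcal/mol.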